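The bonds to be made and broken are read from the reaction as drawn, `COc1ccc([C:1]#[N+:4][CH-:5][C:3](OC)=[O:8])cc1>>COc1ccc(-[c:1]2[o:8][c:3](OC)[cH:5][n:4]2)cc1`: the one new bond is C1-O8, and the other changes of the drawing are changes of multiplicity between atoms already joined. The step drawn here, read from left to right, is a ring closure of a C-acyl nitrile ylide to an oxazole. The molecule on the left is an open chain with formal charges on two adjacent atoms: N4 carries the plus charge and C5 the minus charge. C1 is joined to N4 by a triple bond and bears a benzene ring with a methoxy group para to C1. C5 bears one hydrogen and links N4 to C3, the carbon of a methyl ester group, with O8 as its carbonyl oxygen and a methoxy group as its other substituent. C1 and O8 are the two ends of the chain C1, N4, C5, C3, O8 and share no bond on the left. The molecule on the right is neutral, with no formal charge on any atom, and holds a five-membered ring. C1-O8 closes that ring. No bond of the left-hand molecule is gone on the right. C3-O8 drops to a single bond, and O8 is now the ring oxygen between C1 and C3. C5-C3 rises to a double bond in the Kekulé form of the ring. C1-N4, triple on the left, is a double bond in that same form. All energies are electronic energies in the gas phase; the two levels differ in how the energy is computed, not in the structures: the geometries are those of B3LYP-D3(BJ)/def2-SVP; each reaction energy is taken between the reactant and the product, each at its lowest located minimum. This step's reaction energy is -21.5 kcal/mol at B3LYP-D3(BJ)/def2-SVP and -18.3 kcal/mol at B3LYP-D3(BJ)/def2-TZVP, a shift of +3.2 kcal/mol. In this class, with 54 steps counted, the same change of level shifts the reaction energy by +2.3 kcal/mol in the median, by +1.6 kcal/mol to +3.0 kcal/mol in eight of ten; this step, one of those counted, lies over that span. Given a further step of the class, the class's rule gives that step's reaction energy at B3LYP-D3(BJ)/def2-TZVP as the one at B3LYP-D3(BJ)/def2-SVP plus 2.3 kcal/mol; 0.7 kcal/mol is the margin, that span's farthest reach from its median; that margin is on the change of level alone. This step by the rule: -21.5 kcal/mol plus 2.3 kcal/mol comes to -19.2 kcal/mol, against -18.3 kcal/mol at B3LYP-D3(BJ)/def2-TZVP, 0.9 kcal/mol away, outside the margin; if the 2.3 kcal/mol is left out, the gap comes to 3.2 kcal/mol. With the geometries unchanged, a better level, ωB97M-V/def2-TZVP, gives this step a reaction energy of -27.7 kcal/mol.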